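`C[S@@:5]([CH2:9][CH3:4])=[N:3]S(=O)(=O)c1ccco1`

The bonds to be made and broken are H4-N3, H4-C4 and C9-S5, with their heavy atoms labelled in `C[S@@:5]([CH2:9][CH3:4])=[N:3]S(=O)(=O)c1ccco1>>[CH2:4]=[CH2:9].C[S:5][NH:3]S(=O)(=O)c1ccco1`. As drawn, from left to right, this step is a syn elimination of a sulfilimine over five centres, the nitrogen taking the beta hydrogen, giving an alkene and a sulfenamide. In the reactant, `[CH3:4][CH2:9][S@:5](C)=[N:3]S(=O)(=O)c1ccco1`, the sulfur S5 carries three groups as drawn: a methyl group, an ethyl group bound through C9, and N3 by a double bond. That sulfur is a stereocentre, and the drawing fixes its sense. In the ethyl group, C9 is the methylene carbon on S5 and C4 is the methyl end, with H4 one of its three hydrogens. N3 bears no hydrogen in the reactant. Its other neighbour is a sulfonyl group with two oxygens, whose sulfur is joined to a furan ring at the carbon next to the ring oxygen. H4-N3 forms, and H4-C4 and C9-S5 break. C4-C9 rises to a double bond, and these two carbons leave as ethene, `[CH2:4]=[CH2:9]`. In the other product, `C[S:5][NH:3]S(=O)(=O)c1ccco1`, S5 bears the methyl group and a single bond to nitrogen, and N3 bears the former H4 and the sulfonyl group. Electronic energies in the gas phase, barriers from the reactant at its lowest located minimum; both levels on geometries from B3LYP-D3(BJ)/def2-SVP. +1.4 kcal/mol: by so much this step's barrier moves from M06-2X/def2-TZVP, 33.1 kcal/mol, to ωB97M-V/def2-TZVP, 34.5 kcal/mol. The class's own record, 95 steps computed alike: a median move of +1.2 kcal/mol, eight of ten from +0.8 kcal/mol to +1.6 kcal/mol: this step lies inside that span. The ωB97M-V/def2-TZVP barrier of a next step computed alike is estimated from its M06-2X/def2-TZVP barrier by adding the class's median, and 0.4 kcal/mol is the allowance: eight of ten or more of the counted steps lay inside. Left as it stands, this step's 33.1 kcal/mol at M06-2X/def2-TZVP lies 1.4 kcal/mol from its barrier at ωB97M-V/def2-TZVP; the median puts the sum at 34.3 kcal/mol, a distance of 0.2 kcal/mol: within the allowance. This step is itself among the 95 steps counted.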